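Of the two new bonds that close the ring in this step, does one run ahead of the other?

The step as drawn is `CC/[CH:9]=[S+:5]/[O-:2].COC(=O)C[C:4]#[CH:3]>>CC[C@H:9]1[S:5][O:2][CH:3]=[C:4]1CC(=O)OC`. The step drawn here, read from left to right, is a 1,3-dipolar cycloaddition of a sulfine (a thiocarbonyl oxide) to an alkyne. This sulfine has two forms, and this step starts from the one with the larger group on carbon across from the oxygen; its barrier and reaction energy count from that form alone. Partner A is `CC/[CH:9]=[S+:5]/[O-:2]`, which bears O2, S5 and C9, and partner B is `[CH:3]#[C:4]CC(=O)OC`, which bears C3 and C4.

In partner A, C9 carries an ethyl group and is double-bonded to S5, and S5 carries O2; the drawing puts a formal positive charge on S5 and a formal negative charge on O2. In partner B, C3 is the terminal alkyne carbon and bears hydrogen, while C4 bears a methylene group that links it to the methyl ester. Two bonds form, C9-C4 and O2-C3, and the ring that closes holds C9, S5, O2, C3 and C4. C9-S5 drops to a single bond, and C4-C3 goes from a triple to a double bond. The ethyl group and the methylene group therefore end up on neighbouring ring atoms, and C3 keeps its hydrogen. Three questions stay open. How far has each new bond come at the transition state? Which partner gives electrons to the other? What does it cost to bend each partner into shape?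

Charges are IAO charges and bond orders are Wiberg bond orders in the IAO basis, at B3LYP-D3(BJ)/def2-SVP. The optimised saddle point has 2.27 Å for C9-C4 and 2.09 Å for O2-C3 at the transition state and a single imaginary frequency of 464i cm-1; its reacting atoms form a ring of five atoms. The closed ring has a C9-C4 distance of 1.52 Å at the product end of the path and an O2-C3 distance of 1.35 Å. Back at the saddle point, the calculation finds C9-C4 with a bond order of 0.33 at the transition state and O2-C3 with a bond order of 0.33. Inside the partners, the same structure has C9-S5 with a bond order of 1.35, C4-C3 with a bond order of 2.47 and S5-O2 with a bond order of 1.15. On average the two forming bonds stand at 31% of their change in bond order, and this is an early transition state. C9-C4 and O2-C3 are about equally far along at the transition state, and along the path C9-C4 and O2-C3 change together. The path has a single stage.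

As for the electrons, partner B has given up 0.03 e of charge at the transition state, and partner A has taken up 0.03 e of charge at the transition state.

On the energy side, energies are given in electronic energy at ωB97X-D/def2-SVP//B3LYP-D3(BJ)/def2-SVP in the gas phase and a barrier is counted from the separated molecules, unless something else is named. The electronic distortion energy of partner A at B3LYP-D3(BJ)/def2-SVP in the gas phase, 11.9 kcal/mol, and that of partner B, 11.2 kcal/mol, are about the same. The 11.9 kcal/mol of electronic energy to distort partner A, the 11.2 kcal/mol of electronic energy to distort partner B and the electronic interaction energy of -12.1 kcal/mol between them add up to the barrier of 11.0 kcal/mol in electronic energy above the separated molecules at B3LYP-D3(BJ)/def2-SVP in the gas phase. The step has a barrier that comes to 15.9 kcal/mol in electronic energy above the separated molecules at ωB97X-D/def2-SVP//B3LYP-D3(BJ)/def2-SVP in the gas phase. It ends with a -71.7 kcal/mol reaction energy in electronic energy between the separate, relaxed molecules of the two sides at ωB97X-D/def2-SVP//B3LYP-D3(BJ)/def2-SVP in the gas phase. Oxidised sulfur needs a larger basis than def2-SVP. On the same geometries the more reliable ωB97M-V/def2-TZVP gives this step a barrier of 21.8 kcal/mol and a reaction energy of -53.6 kcal/mol.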